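Where on its path does the saddle point of the step `CC(C)CC[C@:7]1([N:3](C)C)[N:2]=[N:5]1>>CC(C)CC[C:7][N:3](C)C.[N:2]#[N:5]` lie, and where does that place the step among others of its class?

Two bonds have to be broken, C7-N2 and C7-N5, and both run from the same carbon, C7. Each of them is drawn as a single bond. Atoms that stand apart in the reactant stay apart in the products, and N2-N5 rises to a triple bond. The reactant is the diazirine `CC(C)CC[C@:7]1([N:3](C)C)[N:2]=[N:5]1`. It holds one three-membered ring. The members of that ring are C7, N2 and N5. The products are the carbene `CC(C)CC[C:7][N:3](C)C` and dinitrogen `[N:2]#[N:5]`. As drawn, from left to right, this step is a loss of dinitrogen from a diazirine to a carbene.

Take C7 itself. In the reactant it has four neighbours: N2, N5, N3 and a methylene carbon of the side chain. It bears no hydrogen. In the carbene it has two neighbours, N3 and that same methylene carbon. N3 belongs to a dimethylamino group: it bears two methyl groups, and its third bond goes to C7. C7-N3 is drawn as a single bond on both sides of the arrow. The side chain runs from C7 through two methylene groups to a carbon that bears two methyl groups. The chain holds five carbons, and its branch stands at the third carbon out from C7.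

N2 and N5 carry no substituent. Each is bonded to C7 and to the other, with one double bond drawn between them. In the products these two atoms form a molecule of their own, joined by a triple bond and parted from the carbon framework. One molecule goes in and two come out. All eight carbons and N3 end up in the carbene, and the ring is gone from both products. Every species is drawn with no formal charge. The atoms at the centre of the step are C7, N2 and N5, and the dimethylamino group and the branched chain are the two groups that stand on C7.

Counted from the minimum at the reactant end of the path, the energies are electronic, at B3LYP-D3(BJ)/def2-SVP in the gas phase; how far a bond has come is measured by the share made of its change in Wiberg bond order from end to end of the path. The barrier comes to 17.2 kcal/mol, the reaction energy to -17.0 kcal/mol. The saddle point in numbers: C7-N2 1.98 Å (bond order 0.53) and C7-N5 1.67 Å (bond order 0.74). The 54 steps of its class, computed alike, have a median of 37% for how far the two breaking bonds have come at the saddle point, and eight of ten lie between 31% and 42%; here it is 32% on the mean: this step lies at the lower edge of that span, within a point of its end. Of these steps the half with a reaction energy of +2.2 kcal/mol or under has its saddle points at a median of 35%, the other half at 41%: in this class the bonds have come less far at the saddle points of the steps with the lower reaction energies; this step is of the half with the lower reaction energies. Three classes, computed alike and ordered by their median reaction energies, each with that median and, behind it, the median of how far the bonds have come at its saddle points: a 1,3-dipolar cycloaddition of an azomethine ylide to an alkyne, 126 steps: -67.5 kcal/mol, 21%; a hetero-Diels-Alder reaction of a heterodiene with an alkene, 153 steps: -28.7 kcal/mol, 36%; this step's class, 54 steps: +2.2 kcal/mol, 37%. Eight of ten or more of the steps of this step's class keep within 6 points of its median; allow for as much on a next step of the class; less far the lower that next step's reaction energy. At the more reliable ωB97M-V/def2-TZVP the median reaction energy for this step's class would be about -3 kcal/mol in place of +2.2 kcal/mol, so over half of the steps counted for it are downhill, not uphill.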